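`C[C:6]1=[C:3](c2cccc([N+](=O)[O-])c2)[CH2:1][O:5][S@:9](=O)[CH2:4]1>>C[C:6]([C:3](c1cccc([N+](=O)[O-])c1)=[CH2:1])=[CH2:4].O=[S:9]=[O:5]`

`COc1ccccc1[C:3]1=[C:6](C)[CH2:4][S@:9](=O)[O:5][CH2:1]1>>COc1ccccc1[C:3]([C:6](C)=[CH2:4])=[CH2:1].O=[S:9]=[O:5]`

The two reactions shown share their class: either one, taken from left to right as drawn, is a retro-hetero-Diels-Alder loss of sulfur dioxide from a sultine to a diene.

One group separates the two structures: C3 bears a 3-nitrophenyl ring in the 3-nitrophenyl member and a 2-methoxyphenyl ring in the 2-methoxyphenyl member. The left-hand side of each reaction holds one molecule, a sultine whose six-membered ring runs through C1, O5, S9, C4, C6 and C3, with a double bond between C6 and C3 and a doubly bonded exocyclic oxygen on S9. The right-hand side of each holds two molecules: a diene with the carbon chain C4, C6, C3, C1, and sulfur dioxide, made up of S9, O5 and the exocyclic oxygen. The same bonds change in both members. C4-S9 breaks and C1-O5 breaks, and the ring is gone. No bond between previously unconnected atoms appears on the right-hand side. C4-C6 rises to a double bond, C3-C1 rises to a double bond and O5-S9 rises to a double bond, while C6-C3 drops to a single bond. The changed group stands on C3 on both sides, attached through a ring carbon. C3 is itself an atom whose bonds change: on the left it is next to C1, which is bonded to O5, and on the right it is an inner carbon of the diene, between C6 and C1. The nitro group of the 3-nitrophenyl member sits at the meta position of its ring, the methoxy group of the 2-methoxyphenyl member at the ortho position, each removed from the atoms whose bonds change.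

The four reaction energies are computed at B3LYP-D3(BJ)/def2-SVP for the gas phase; two reaction energies within 1.0 kcal/mol of each other are too close to call; otherwise the more negative one is named as the lower; one definition serves both members: right-hand side less left-hand side, taken between the separate, relaxed molecules of the two sides; the four numbers rest on the structures optimised at B3LYP-D3(BJ)/def2-SVP, on which the harmonic frequencies are computed at the same level; the conditions behind a free energy are an ideal gas at 1 atm for each molecule, and 298.15 K; both reactions split one molecule into two; the entropy gained with the new free motion enters only the free energy, with a minus sign. The 3-nitrophenyl member has a reaction energy of 16.5 kcal/mol in electronic energy, the 2-methoxyphenyl member one of 18.4 kcal/mol: a difference of 1.9 kcal/mol, and the 3-nitrophenyl member lies lower. The reaction energies in free energy are 0.8 kcal/mol (the 3-nitrophenyl member) and 2.2 kcal/mol (the 2-methoxyphenyl member): the 3-nitrophenyl member is lower in reaction energy by 1.4 kcal/mol. Subtracting the 3-nitrophenyl member's reaction energy from the 2-methoxyphenyl member's gives the energy of a formal exchange: the 2-methoxyphenyl member's reaction forwards, the 3-nitrophenyl member's backwards. As the kind of energy changes, the 3-nitrophenyl member's reaction energy shifts by -15.7 kcal/mol, the 2-methoxyphenyl member's by -16.2 kcal/mol; the difference between the two changes by 0.5 kcal/mol, from +1.9 kcal/mol to +1.4 kcal/mol. Within the class (240 counted pairs from 221 reactions), 0.4 kcal/mol is the median size of a difference's change, 16.3 kcal/mol that of a reaction energy's shift; in eight pairs out of ten the change is 0.7 kcal/mol or less; a lower member is named in electronic energy in 132 pairs; in free energy that member stays lower in 121, gives way in none, and the call is too close in 11; this pair was itself counted. Looking ahead to the next pair of this class, no correction is applied: the difference in electronic energy is taken over in free energy, and eight times out of ten that misses by 0.7 kcal/mol or less; of the 132 ranked pairs the ranking survives in 121; single reaction energies are shifted at least twice as much, 16.3 kcal/mol against 0.4 kcal/mol in the median; the 0.7 kcal/mol reflects how the differences scatter, not how accurate the harmonic treatment is. The rule, applied to this pair, misses by 0.5 kcal/mol, within the 0.7 kcal/mol allowed; in electronic energy as in free energy, the lower reaction energy belongs to the 3-nitrophenyl member.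

How often such an estimate holds was counted on some computed cases of the class; for further cases it may hold less often.

A basis as small as def2-SVP describes oxidised sulfur poorly. B3LYP-D3(BJ)/def2-SVP puts the electronic reaction energies too high: on the same geometries ωB97M-V/def2-TZVP gives +10.0 kcal/mol for the 3-nitrophenyl member and +11.7 kcal/mol for the 2-methoxyphenyl member. In free energy that makes -5.7 kcal/mol for the 3-nitrophenyl member and -4.5 kcal/mol for the 2-methoxyphenyl member, which is downhill, not uphill.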